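`CC(C)C/[C:7]([CH:9]=[CH2:4])=[CH:1]/[CH:2]=[C:3]=O`

The bonds to be made and broken, C3-C4 among them, are read from this drawing: `CC(C)C/[C:7]([CH:9]=[CH2:4])=[CH:1]/[CH:2]=[C:3]=O>>CC(C)C[C:7]1=[CH:9][CH2:4][C:3](=O)[CH:2]=[CH:1]1`.

The step drawn here, read from left to right, is a six-electron ring closure of a dienylketene to a cyclohexa-2,4-dienone.

The left side is one open-chain molecule with two reactive ends: the ketene carbon C3, which carries the oxygen, and the methylene end C4. The chain between those ends runs through C2, C1, C7 and C9, and as drawn C9 and C2 stand on the same side of the C1-C7 double bond. The right side is also one molecule, a ketone with a six-membered ring. C3-C4 forms and joins the two ends, and it is the one new connection on the product side. No connection between atoms is broken outright; the change in the rest of the chain lies in where the double bonds are drawn. C3-C2 drops to a single bond, as do C1-C7 and C9-C4. C2-C1 rises to a double bond, and C7-C9 rises to a double bond. In the product, C3 is the carbonyl carbon of the ring, and C4 is a ring methylene bearing two hydrogens. C2, C1 and C9 each carry one hydrogen, and the isobutyl group sits on C7.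

Everything here is at B3LYP-D3(BJ)/def2-SVP in the gas phase, the geometries and harmonic frequencies too; the class is one in which one molecule becomes another; a reaction energy here is the product side's energy less the reactant side's, taken between the reactant and the product, each at its lowest located minimum. The electronic reaction energy of this step, -26.2 kcal/mol, becomes -24.4 kcal/mol with zero-point energy: the correction amounts to +1.8 kcal/mol. Every vibration keeps some energy even at absolute zero, its zero-point energy; no molecule is gained or lost here, so the correction reflects stiffer or softer vibrations, not more or fewer of them. Over 14,077 computed steps of every class in which one molecule becomes another (up to 26 non-hydrogen atoms), the median correction is 0.0 kcal/mol, four in five from -0.9 kcal/mol to +1.8 kcal/mol; without a class to go by, the estimate is the electronic reaction energy itself, give or take 1.8 kcal/mol. For the 127 steps counted in this class alone the correction has a median of +1.8 kcal/mol and spans +1.6 kcal/mol to +2.3 kcal/mol in four cases of five; this step lies inside that range. With the class known, add 1.8 kcal/mol to a further step's electronic reaction energy to get the one with zero-point energy, with a margin of 0.5 kcal/mol (how far that range reaches from its median); both margins are on the correction between the two kinds of energy, neither on the level's own error. This step by the coarser rule: -26.2 kcal/mol unchanged, against -24.4 kcal/mol from the calculation, a gap of 1.8 kcal/mol, inside that rule's margin of 1.8 kcal/mol. With the class's median, -26.2 kcal/mol plus 1.8 kcal/mol, the estimate for this step, -24.4 kcal/mol, meets the computed value to the tenth; of the two the class's rule lands nearer.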